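Here is what stands on the board: `COC(=O)c1ccc(/[C:5]([CH3:3])=[CH:4]/[CH:9]=[O:8])cc1>>COC(=O)c1ccc([C:5](=[CH2:3])/[CH:4]=[CH:9]\[OH:8])cc1`. On the left, C5 carries three things: the methyl carbon C3, the aryl ring with its ester group, and a double bond to C4. From C4 the chain runs on to C9, which holds the carbonyl oxygen O8. The aryl ring stays on C5 on both sides of the arrow. H3 sits on C3 at the left and on O8 at the right, so the H3-O8 bond forms and the H3-C3 bond breaks. C3-C5 rises to a double bond, and so does C4-C9. C5-C4 drops to a single bond, and so does C9-O8.

The step drawn here, read from left to right, is a [1,5] sigmatropic shift of hydrogen from a methyl group, cis to the carbonyl group, to the oxygen of an enone or enal, giving a dienol.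

What would one expect from the structures alone? The forecaster reasoned that the chain would let H3 reach O8 with only modest distortion. It mistook the methyl carbon, which is in fact allylic, for an unactivated one and so judged its carbon-hydrogen bond hard to break, and it thought that an oxygen acceptor would ease this very little. It expected the aryl ring and the ester group to move the barrier only slightly. The forecaster inferred its barrier from these considerations.

The forecaster argued that a carbonyl group would be more stable than its enol form, and it reasoned that conjugation with the aryl ring would add to the advantage of the enal. It expected the dienol to win some of this back through its extended conjugation and the oxygen lone pair. The product should still lie clearly above the reactant.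

Now let us take the height of the saddle point. For the numbers to come, unless something else is named, an energy here is an electronic energy at ωB97M-V/def2-TZVP on geometries from B3LYP-D3(BJ)/def2-SVP in the gas phase and a barrier is counted from the reactant at its lowest located minimum. The calculation arrives at a barrier of 28.4 kcal/mol above the reactant at its lowest located minimum, in electronic energy at ωB97M-V/def2-TZVP//B3LYP-D3(BJ)/def2-SVP in the gas phase. The blind forecast of 34.0 kcal/mol for the barrier in electronic energy above the reactant at its lowest located minimum at ωB97M-V/def2-TZVP//B3LYP-D3(BJ)/def2-SVP in the gas phase was 5.6 kcal/mol too high.

How does this number depend on the method? With the saddle point and the minima on both sides kept as optimised at B3LYP-D3(BJ)/def2-SVP, the barrier in electronic energy above the reactant at its lowest located minimum in the gas phase comes to 26.4 kcal/mol at B3LYP-D3(BJ)/def2-SVP, 28.2 kcal/mol at M06-2X/6-311+G(d,p), 27.9 kcal/mol at M06-2X/def2-TZVP, 28.8 kcal/mol at ωB97X-D/def2-TZVP and 28.4 kcal/mol at ωB97M-V/def2-TZVP. Let us read those values as shifts, one at a time. Set against B3LYP-D3(BJ)/def2-SVP, M06-2X/6-311+G(d,p)//B3LYP-D3(BJ)/def2-SVP raises the barrier, counted from the reactant at its lowest located minimum, by 1.8 kcal/mol; both barriers are in electronic energy in the gas phase. Next, set against B3LYP-D3(BJ)/def2-SVP, M06-2X/def2-TZVP//B3LYP-D3(BJ)/def2-SVP raises the barrier, counted from the reactant at its lowest located minimum, by 1.5 kcal/mol; both barriers are in electronic energy in the gas phase. Then, set against B3LYP-D3(BJ)/def2-SVP, ωB97X-D/def2-TZVP//B3LYP-D3(BJ)/def2-SVP raises the barrier, counted from the reactant at its lowest located minimum, by 2.4 kcal/mol; both barriers are in electronic energy in the gas phase.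

We turn to the medium now. At B3LYP-D3(BJ)/def2-SVP, in electronic energy, a conductor-like polarizable continuum model of acetonitrile in place of the gas phase raises the barrier, counted from the reactant at its lowest located minimum, by 1.1 kcal/mol. Two further results stand on the board beside that one. At B3LYP-D3(BJ)/def2-SVP, in electronic energy, a conductor-like polarizable continuum model of toluene in place of the gas phase moves the barrier, counted from the reactant at its lowest located minimum, by 0.6 kcal/mol: the two values count as about the same. Likewise, at B3LYP-D3(BJ)/def2-SVP, in electronic energy, the SMD (solvation model based on density) continuum model of toluene in place of the gas phase moves the barrier, counted from the reactant at its lowest located minimum, by 0.5 kcal/mol: the two values count as about the same.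

Where does the step lead? We arrive at a 7.5 kcal/mol reaction energy between the minima at the two ends of the path, in electronic energy at ωB97M-V/def2-TZVP//B3LYP-D3(BJ)/def2-SVP in the gas phase. The calculation also has a 7.5 kcal/mol reaction energy between the reactant and the product, each at its lowest located minimum, in electronic energy at ωB97M-V/def2-TZVP//B3LYP-D3(BJ)/def2-SVP in the gas phase. That leaves a 9.9 kcal/mol reaction energy between the minima at the two ends of the path, in electronic energy at B3LYP-D3(BJ)/def2-SVP in the gas phase. The blind forecast of 9.0 kcal/mol for the reaction energy in electronic energy between the reactant and the product, each at its lowest located minimum at ωB97M-V/def2-TZVP//B3LYP-D3(BJ)/def2-SVP in the gas phase was 1.5 kcal/mol too high, which counts as a hit.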